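`C[C:4]1=[C:2](c2ncco2)[CH2:5][C:6](=[O:7])[CH2:9]1`

The bonds to settle are C5-C6 and C9-C6, in the reaction `C[C:4]1=[C:2](c2ncco2)[CH2:5][C:6](=[O:7])[CH2:9]1>>C[C:4]([C:2](c1ncco1)=[CH2:5])=[CH2:9].[C-:6]#[O+:7]`.

As drawn, from left to right, this step is a cheletropic loss of carbon monoxide from a cyclic ketone to a diene.

What is the molecule on the left? The ketone is a five-membered ring, running C2, C4, C9, C6, C5 and back to C2. C6 is the carbonyl carbon and carries O7. Its two ring neighbours, C5 and C9, are methylene carbons. C2 and C4 share the ring's double bond. C4 carries a methyl group, and C2 carries an oxazole ring, joined through the carbon that stands between the nitrogen and the oxygen of that ring.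

Which bonds are gone on the product side? C5-C6 and C9-C6 both break, and C6 keeps O7 as its only partner. Two atoms that were unbonded on the left find no new bond between them on the right.

What stands on the right? Two molecules do. The diene is an open chain of C5, C2, C4 and C9, with methylene ends at C5 and C9. C5-C2 rises to a double bond, C4-C9 rises to a double bond, and C2-C4 drops to a single bond. Carbon monoxide consists of C6 and O7, drawn with a triple bond, a negative formal charge on C6 and a positive formal charge on O7.

The geometries come from B3LYP-D3(BJ)/def2-SVP and stay the same at both levels; a reaction energy is the difference between the separate, relaxed molecules of the two sides; the comparison is of electronic energies in the gas phase. At B3LYP/def2-SVP this step's reaction energy is 32.8 kcal/mol; at B3LYP-D3(BJ)/def2-SVP it is 35.8 kcal/mol: the reaction energy shifts by +3.0 kcal/mol. Within the class, over 454 counted steps, the median shift is +3.7 kcal/mol and eight of ten fall between +2.7 kcal/mol and +4.2 kcal/mol; among those counted, this step lies inside that span. As to a further step of the class, its reaction energy at B3LYP/def2-SVP plus 3.7 kcal/mol stands for the one at B3LYP-D3(BJ)/def2-SVP, with a margin of 1.0 kcal/mol, that span's farthest reach from its median; such a margin covers the move from one level to the other and says nothing of the error left at the second. This step by the rule: 32.8 kcal/mol plus 3.7 kcal/mol comes to 36.5 kcal/mol; the value computed at B3LYP-D3(BJ)/def2-SVP is 35.8 kcal/mol, a gap of 0.7 kcal/mol, inside the margin. With the geometries unchanged, a better level, ωB97M-V/def2-TZVP, gives this step a reaction energy of +29.1 kcal/mol.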